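`C[N+:3](=[CH2:8])[N-:6]C(=O)C(F)(F)F.C1CC1[C:2]#[CH:9]`

Let us start with what the drawing gives us. On the left stands a chain of three atoms that carries the formal charges. C8, a methylene end, is double-bonded to N3. N3 bears the positive charge and a methyl group, and it is joined to N6, which bears the negative charge. On N6 sits a carbonyl group, and that carbonyl carries a trifluoromethyl group. The partner is a terminal alkyne: C9 holds one hydrogen, and C2 holds a cyclopropyl ring.

Written out, the step is `C[N+:3](=[CH2:8])[N-:6]C(=O)C(F)(F)F.C1CC1[C:2]#[CH:9]>>C[N:3]1[CH2:8][CH:9]=[C:2](C2CC2)[N:6]1C(=O)C(F)(F)F`. As drawn, from left to right, this step is a 1,3-dipolar cycloaddition of an azomethine imine to an alkyne.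

Reading across the arrow, we see two bonds form, C8-C9 and N6-C2. The methylene carbon meets the alkyne carbon that holds the hydrogen, and the nitrogen with the carbonyl group meets the alkyne carbon that holds the cyclopropyl ring. Each end of the chain of three is now tied to one end of the alkyne, so a ring closes. The product as drawn holds a five-membered ring. C8-N3 drops to a single bond, and C9-C2 is drawn triple on the left and double on the right.

We write in the corner of the board the setting, unless another is named: electronic energy, B3LYP-D3(BJ)/def2-SVP, the gas phase, with a barrier measured from the complex of the two partners. Beside it goes a second note: charges are IAO charges and bond orders are Wiberg bond orders in the IAO basis.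

Now we follow the path from the reactant end, and our opening look goes to C8-C9 and N6-C2. 2% of the way along the stretch of the path in which the bonds change, the electronic energy at B3LYP-D3(BJ)/def2-SVP in the gas phase lies 7.5 kcal/mol above the complex of the two partners; C8-C9 measures 2.51 Å (bond order 0.09), N6-C2 measures 2.91 Å (0.03).

How high is the climb to the saddle point? The calculation gives a barrier of 12.9 kcal/mol in electronic energy above the complex of the two partners at B3LYP-D3(BJ)/def2-SVP in the gas phase. Right beside it we put a barrier of 17.3 kcal/mol in electronic energy above the complex of the two partners at ωB97M-V/def2-TZVP//B3LYP-D3(BJ)/def2-SVP in the gas phase.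

Where does the transition state lie? The transition state comes at 23% of the stretch of the path in which the bonds change.

Do C8-C9 and N6-C2 change together or one after the other? Along the path N6-C2 lags behind C8-C9.

We look once more at the atoms C8, C9, N6 and C2, now just past the saddle point. 25% of the way along the stretch of the path in which the bonds change, the electronic energy at B3LYP-D3(BJ)/def2-SVP in the gas phase lies 12.8 kcal/mol above the complex of the two partners; C8-C9 measures 1.98 Å (bond order 0.48), N6-C2 measures 2.72 Å (0.14).

From the point at 25% of that stretch the energy has 59.8 kcal/mol yet to fall to the minimum at the product end of the path. The step as a whole has a reaction energy of -47.0 kcal/mol in electronic energy between the minima at the two ends of the path at B3LYP-D3(BJ)/def2-SVP in the gas phase.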